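`C1CC12[CH:3]=[CH:7][CH:9]=[CH:1]2.C/[CH:4]=[CH:2]/C=O`

What does exchanging the formyl group on C2 for a nitro group do to the barrier of this addition and to its transition state? Both members start from the diene `[CH:7]1=[CH:3]C2([CH:1]=[CH:9]1)CC2`, whose end carbons C1 and C3 are each bonded to the spiro carbon of a three-membered ring. The partner is `C/[CH:4]=[CH:2]/C=O` in the formyl member and `C/[CH:4]=[CH:2]/[N+](=O)[O-]` in the nitro member. Its two alkene carbons are C2 and C4: C4 bears a methyl group in both, and C2 bears the group that is changed. C3-C4 and C1-C2 are the two bonds that form. At the transition state the reacting atoms form a ring of six atoms, endo in both members. The changed group sits directly on C2, an atom that gains a bond.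

The forecaster reasoned that the nitro group would be the stronger acceptor of the two. It reasoned that this group would pull more density from the C4-C2 double bond and make the dienophile more electrophilic. The forecaster expected a smaller frontier gap with the diene and a forming C1-C2 bond polarised more strongly. On this reasoning the nitro member should have the lower barrier, and the forecaster guessed a size for the gap between the two.

For the energies, barriers are counted from the separated molecules; unless something else is named they are given in electronic energy, in the gas phase, at ωB97M-V/def2-TZVP//B3LYP-D3(BJ)/def2-SVP. The blind forecast that the nitro member would have the lower barrier holds: the barrier in electronic energy above the separated molecules at ωB97M-V/def2-TZVP//B3LYP-D3(BJ)/def2-SVP in the gas phase for the formyl member, 18.0 kcal/mol, is higher than that for the nitro member, 15.5 kcal/mol. As to the size of the gap, the blind forecast of 3.0 kcal/mol for the gap by which the nitro member would lie below the other, both barriers taken in electronic energy above the separated molecules at ωB97M-V/def2-TZVP//B3LYP-D3(BJ)/def2-SVP in the gas phase, came out 0.5 kcal/mol too large, which counts as a hit. Going from the formyl member to the nitro member, the barrier in electronic energy above the separated molecules at ωB97M-V/def2-TZVP//B3LYP-D3(BJ)/def2-SVP in the gas phase of the nitro member lies 2.5 kcal/mol below that of the formyl member.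

Next come the transition states. Bond orders are Wiberg bond orders in the IAO basis and charges are IAO charges, at B3LYP-D3(BJ)/def2-SVP. The changed group stands on C2. The bond to ask about next is C1-C2. In the optimised structures, C1-C2 at the transition state of the formyl member, 2.51 Å, is longer than that bond at the transition state of the nitro member, 2.31 Å. The other bond that forms is C3-C4. Here the calculation has C3-C4 at the transition state of the formyl member, 2.00 Å, is shorter than that bond at the transition state of the nitro member, 2.10 Å. In the formyl member, C3-C4 is further along than C1-C2 at the transition state of the formyl member, and the transition state of the formyl member is early. In the nitro member, C3-C4 at the transition state of the nitro member, 2.10 Å, is shorter than C1-C2, 2.31 Å, and the transition state of the nitro member is central.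

The charge on the atom that carries the changed group comes next. The charge on C2 at the transition state of the formyl member, -0.22 e, is more negative than that at the transition state of the nitro member, -0.13 e. Beside it stands C4, the carbon with the methyl group: the charge on C4 at the transition state of the formyl member, -0.08 e, is more positive than that at the transition state of the nitro member, -0.11 e. Turning to the end carbons of the diene, the two members are about the same in the charge on C3 and the charge on C1, all at the transition state.

The step ends at the product, `C[C@@H]1[C@@H](C=O)[C@H]2C=C[C@@H]1C21CC1` for the formyl member and `C[C@H]1[C@H]([N+](=O)[O-])[C@@H]2C=C[C@H]1C21CC1` for the nitro member. In the calculation, the reaction energy in electronic energy between the separate, relaxed molecules of the two sides at ωB97M-V/def2-TZVP//B3LYP-D3(BJ)/def2-SVP in the gas phase for the nitro member, -27.8 kcal/mol, is lower than that for the formyl member, -22.4 kcal/mol. A second comparison of the barriers stands beside the first: the barrier in electronic energy above the separated molecules at B3LYP-D3(BJ)/def2-SVP in the gas phase for the nitro member, 9.9 kcal/mol, is lower than that for the formyl member, 12.2 kcal/mol.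

And the C1-C2 distance at the transition state: does it go along with the barrier in this pair?

In this pair the lower barrier in electronic energy above the separated molecules at ωB97M-V/def2-TZVP//B3LYP-D3(BJ)/def2-SVP in the gas phase goes with the shorter C1-C2 distance at the transition state.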